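How high is the barrier to turning the chlorophenyl ring in each of these two structures? We go to the drawing. On the board stands molecule A, `[c:3]1([c:2]([cH:8]ccc1)-[n:7]1[c:6](nn[c:10]1[C@H:1]1CC[C@H](n2c([nH]c3cc(ccc32)C#N)=O)CC1)-[c:4]1ncncc1)[Cl:9]`, a triazole whose ring atom N7 carries a chlorophenyl ring through N7-C2, and beside it molecule B, `[Cl:22][c:14]1[c:13]([cH:19]ccc1)-[c:20]1[n:17]([n:21]c[c:15]1[C@H:23](c1ccccc1)n1cncc1)-[c:18]1[cH:12]cc(Cl)cc1Cl`, a pyrazole whose ring atom C20 carries a chlorophenyl ring through C20-C13. A neural network potential named OrbMol v2 yielded the energies and structures. Both axes join an azole ring to a benzene ring holding one chlorine beside the axis. In each the step is the passage of two joined aromatic rings through a common plane. The azole end differs, with a ring nitrogen at N7 against a ring carbon at C20. These molecules differ in more than the groups next to the axis.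

We begin with the triazole. Around N7-C2 of molecule A, C3 bears a chlorine, C8 bears a hydrogen, C10 bears a branched alkyl carbon and C6 bears an aryl ring. Going through the plane brings C10 of molecule A past C8 and C6 past C3. On the board H1 sits on C1, H8 on C8 and Cl9 on C3. At the transition state, where C10 of molecule A meets C8, H1···H8 is down to 1.71 Å. Where C6 of molecule A passes C3, the nearest approach is C4···Cl9 at 2.85 Å. Now we follow the two rings through the whole path. The angle between the two ring planes of molecule A is about 85° in the first minimum, 12° at the transition state and about 70° in the second minimum. The dihedral angle C10-N7-C2-C3 of molecule A is 180° in the transition state. Then we check the axis itself and the angle beside it. In the first minimum N7-C2 of molecule A is 1.43 Å, at the saddle point 1.45 Å, in the second minimum 1.42 Å. At the transition state the angle N7-C2-C3 of molecule A comes to 128°; it is 120° in the first minimum and 121° in the second minimum. We note that C1 belongs to a cyclohexane ring and C4 to a pyrimidine ring. C1-C10 of molecule A turns as well on the way. C6-C4 of molecule A turns as well on the way. Barriers start from the first minimum, as gas-phase electronic energy. We write down a barrier of 32.7 kcal/mol for molecule A and 27.2 kcal/mol for the reverse step of molecule A. A single starting conformer stands behind each barrier. The second minimum of molecule A sits 5.5 kcal/mol above the first. The potential stands in for ωB97M-V in def2-TZVPD.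

We move to the pyrazole. Next to the axis of molecule B, C15 bears a branched alkyl carbon, N17 bears an aryl ring, C19 bears a hydrogen and C14 bears a chlorine. In the flat form of molecule B N17 lines up with C19, and C15 with C14. Here H19 sits on C19, and H23 sits on the carbon attached to C15, which also holds a phenyl ring and an imidazole ring. At the saddle point, where N17 of molecule B meets C19, C18···H19 is down to 2.09 Å. On the edge where C15 of molecule B faces C14, the closest contact at the saddle point is H23···Cl22 at 2.38 Å. We trace the ring planes again. The angle between the two ring planes of molecule B is about 65° in the first minimum, 2° in the transition state and about 85° in the second minimum. The dihedral angle N17-C20-C13-C14 of molecule B measures 177° at the saddle. At the transition state C20-C13 of molecule B comes to 1.50 Å; it is 1.47 Å in the first minimum and 1.48 Å in the second minimum. The angle C20-C13-C19 of molecule B moves from 119° through 119° in the transition structure to 120°. We see that N17 holds a dichlorophenyl ring through C18. The group joined through C18-N17 of molecule B turns as well. We find a saddle point 21.9 kcal/mol above the start for molecule B. End minus start of molecule B comes to 0.9 kcal/mol, and the two count as level. Each molecule has a single located saddle point here, and more may exist. We now set the two barriers beside each other on the board. Molecule B passes over a barrier 10.8 kcal/mol lower than that of molecule A.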